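One starting structure, two alkenes at the end of the road. Take `c1ccc(C[C@@H:8]([CH:5]=[CH2:6])[O:2][C:3]#[N:7])cc1`. C8 carries a benzyl group, a vinyl group made of C5 and C6, and the oxygen O2, and O2 carries the cyano group of C3 and N7. The far end of that cyano group can reach the far end of the vinyl group. One bond forms and one breaks: N7-C6 is the new bond, and O2-C8 breaks. Around them the drawn orders shift as well. C8-C5 rises to a double bond and C5-C6 drops to a single bond. C3-O2 rises to a double bond and N7-C3 drops to a double bond.

The list of changing bonds is the same on both paths, and in each the reacting atoms form a ring of six atoms at the transition state. The paths go by the name of the new alkene. The E-alkene path ends at `O=C=NC/C=C/Cc1ccccc1`, and the Z-alkene path ends at `O=C=NC/C=C\Cc1ccccc1`.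

Drawings alone leave three things open. How far have the changing bonds come at each transition state? How high does each transition state stand? And do the two paths differ anywhere else that can be put to a number?

The bonds come up for inspection now, and a careful reader wants the measure named: the bond orders are of Wiberg's kind, in the IAO basis and the charges are IAO charges, at B3LYP-D3(BJ)/def2-SVP. Of the two bonds that are made or broken on the E-alkene path, which has gone further, the breaking one or the forming one? In the optimised structure, O2-C8 is further along than N7-C6 at the E-alkene transition state. Does the other geometry of the alkene change that answer? For the second path, O2-C8 is further along than N7-C6 at the Z-alkene transition state. And where on the road do these saddle points stand? As computed, the transition state is early in both paths.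

Next come the heights, and a height means nothing until its zero is stated: barriers are counted from the reactant at its lowest located minimum; unless something else is named they are given in electronic energy, in the gas phase, at ωB97M-V/def2-TZVP//B3LYP-D3(BJ)/def2-SVP. For the two transition states, from the Z-alkene path to the E-alkene path the barrier in electronic energy above the reactant at its lowest located minimum at ωB97M-V/def2-TZVP//B3LYP-D3(BJ)/def2-SVP in the gas phase goes down by 1.9 kcal/mol, from 20.1 kcal/mol to 18.2 kcal/mol. What verdict do these barriers carry? The E-alkene path is favoured over the Z-alkene path, of the paths computed.

A sceptic now looks for something that tells the two saddle points apart. Do their bond changes and charges do it? The two paths are about the same in the mean share of their change in bond order that the two forming and breaking bonds have made, the charge on N7, the charge on O2, the charge on C8, the charge on C6 and the synchronicity, all at the transition state.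

What of the two ends of the paths, the alkenes themselves? The reaction energy in electronic energy between the separate, relaxed molecules of the two sides at ωB97M-V/def2-TZVP//B3LYP-D3(BJ)/def2-SVP in the gas phase on the Z-alkene path, -23.5 kcal/mol, and that on the E-alkene path, -24.4 kcal/mol, are about the same.

One check remains: how far does the gap hang on the method? The geometry's own level supplies a second pair of barriers, and there the barrier in electronic energy above the reactant at its lowest located minimum at B3LYP-D3(BJ)/def2-SVP in the gas phase on the Z-alkene path, 15.2 kcal/mol, is higher than that on the E-alkene path, 13.6 kcal/mol.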